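`C[Si](C)(C)[N:1]=[N+:6]=[N-:5].O=[N+]([O-])[CH:4]=[CH2:2]>>C[Si](C)(C)[N:1]1[N:6]=[N:5][C@H:4]([N+](=O)[O-])[CH2:2]1`

`C[Si](C)(C)[N:1]=[N+:6]=[N-:5].COC[CH:4]=[CH2:2]>>COC[C@H:4]1[N:5]=[N:6][N:1]([Si](C)(C)C)[CH2:2]1`

As drawn, from left to right, either reaction is a 1,3-dipolar cycloaddition of an azide to an alkene.

The single change between the two structures is the group on C4: a nitro group in the nitro member, a methoxymethyl group in the methoxymethyl member. The nitro group is attached to C4 through its nitrogen, the methoxymethyl group through its methylene carbon, with the ether oxygen and the methyl group beyond it. C4 is an alkene carbon that gains a bond, so the varied group stands directly on a reacting atom. The alkene of the nitro member is nitroethene, that of the methoxymethyl member allyl methyl ether; in each, C2 is the unsubstituted methylene end, double-bonded to C4. The other partner is the same in both: trimethylsilyl azide, a chain of three nitrogens, N1, N6 and N5, with the silicon on N1. In both reactions two bonds form, N1-C2 and N5-C4, and no connection between atoms is lost. C2-C4 drops to a single bond, and so does N1-N6. The products are five-membered rings, triazolines, made up of N1, N6, N5, C4 and C2, with the trimethylsilyl group on N1, a double bond between N6 and N5, and the varied group on C4.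

The geometries come from B3LYP-D3(BJ)/def2-SVP for both levels; the two barriers have one kind of zero: the separated molecules; gaps of 1.0 kcal/mol or less are left uncalled; the kind of energy and the medium stay the same throughout: electronic energy, in the gas phase.

The nitro member's barrier stands at 11.0 kcal/mol and the methoxymethyl member's at 16.6 kcal/mol at B3LYP-D3(BJ)/def2-SVP; between the two lies a gap of 5.6 kcal/mol, the nitro member being the lower.

At ωB97M-V/def2-TZVP one finds a barrier of 16.3 kcal/mol for the nitro member and of 22.3 kcal/mol for the methoxymethyl member: the two lie 6.0 kcal/mol apart, and the nitro member has the lower barrier.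

Set against B3LYP-D3(BJ)/def2-SVP, ωB97M-V/def2-TZVP moves the nitro member's barrier by +5.3 kcal/mol and the methoxymethyl member's by +5.7 kcal/mol; with its sign, as the methoxymethyl member's barrier less the nitro member's, the gap reads +5.6 kcal/mol and then +6.0 kcal/mol: a move of 0.4 kcal/mol.

Over 490 counted pairs, made of 505 reactions of this class, 6.2 kcal/mol is the median size of a barrier's move and 0.4 kcal/mol that of a gap's; eight of ten gaps move by 0.8 kcal/mol or less; among the 278 pairs with a called gap at B3LYP-D3(BJ)/def2-SVP the order is the same at ωB97M-V/def2-TZVP for 240, the other way round for none and too close to call for 38; this pair is among those counted.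

Where a further pair of the class comes in, the gap at ωB97M-V/def2-TZVP is estimated as the gap at B3LYP-D3(BJ)/def2-SVP, plus or minus 0.8 kcal/mol in eight cases of ten; the barriers themselves move at least twice as far: 6.2 kcal/mol in the median against 0.4 kcal/mol; the 0.8 kcal/mol comes from the spread of the gaps' moves and holds nothing of the error of either level.

This pair's own move of the gap, 0.4 kcal/mol, lies within the 0.8 kcal/mol of eight in ten; and the order stands: the lower barrier is the nitro member's at B3LYP-D3(BJ)/def2-SVP and at ωB97M-V/def2-TZVP.

How often such an estimate holds was counted on some computed cases of the class; for further cases it may hold less often.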